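Which bonds change in the step `C[C:9](=[O:8])/[CH:6]=[CH:5]\[O:3][SiH2:2]c1ccccn1>>C/[C:9]([O:8][SiH2:2]c1ccccn1)=[CH:6]/[CH:5]=[O:3]`, and how high is its barrier? O8-Si2 has to be made and O3-Si2 has to be broken. As drawn, from left to right, this step is a 1,5-shift of a silyl group between the two oxygens of a silyl enol ether of a 1,3-dicarbonyl compound.

The reactant is an open chain that carries a silicon group at one oxygen end, and neither molecule has a formal charge. Read along the chain from the methyl group, C9 bears that methyl group, a double bond to O8 and a single bond to C6. C6 carries one hydrogen and a double bond to C5. C5 carries one hydrogen and a single bond to O3, and O3 is bonded to Si2. As drawn, C9 and O3 stand cis across the double bond between C6 and C5. The reacting chain therefore runs O8, C9, C6, C5, O3, five atoms with an oxygen at each end. The two ends differ as drawn: the carbon next to O8 has a methyl group, and the carbon next to O3 has a hydrogen. Si2 bears two hydrogens and a six-membered pyridine ring, attached through the ring carbon next to the ring nitrogen. Between the two oxygens, C9-C6 rises to a double bond and C5-O3 rises to a double bond, while O8-C9 drops to a single bond and C6-C5 drops to a single bond. New in the product are a silyl ether at O8 and an aldehyde at C5: C9 now bears the methyl group, O8 and C6, with O8 and C5 cis across the new double bond.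

On geometries from B3LYP-D3(BJ)/def2-SVP throughout: electronic energies in the gas phase, with barriers from the reactant at its lowest located minimum. Between B3LYP-D3(BJ)/def2-SVP and ωB97M-V/def2-TZVP this step's barrier moves by -0.2 kcal/mol: from 6.4 kcal/mol to 6.2 kcal/mol. The 49 steps of its class computed alike show +0.1 kcal/mol in the median for that change, eight of ten between -0.5 kcal/mol and +0.5 kcal/mol: this step lies inside that span. Between B3LYP-D3(BJ)/def2-SVP and ωB97M-V/def2-TZVP the class's median move is small, +0.1 kcal/mol: on a next step of this class computed alike it is the allowance that counts: 0.6 kcal/mol around the barrier at B3LYP-D3(BJ)/def2-SVP with the median added, as in eight of ten or more of these steps. On this step itself 6.4 kcal/mol with the median added gives 6.5 kcal/mol, 0.3 kcal/mol from the 6.2 kcal/mol at ωB97M-V/def2-TZVP: within that allowance.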